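The forecaster could see the two structures, the bonds that change, the level and the medium, and it saw no number of the calculation. The drawn step is `C[N-:2][N+:8]#[C:7]c1ccc([N+](=O)[O-])cc1.CS[C:5]#[CH:4]>>CS[c:5]1[c:7](-c2ccc([N+](=O)[O-])cc2)[n:8][n:2](C)[cH:4]1`. The step drawn here, read from left to right, is a 1,3-dipolar cycloaddition of a nitrile imine to an alkyne. Partner A is `C[N-:2][N+:8]#[C:7]c1ccc([N+](=O)[O-])cc1`, which bears N2, C7 and N8, and partner B is `[CH:4]#[C:5]SC`, which bears C4 and C5. In partner A the methyl group sits on N2, which bears a formal negative charge. N8 stands between N2 and C7, carries the formal positive charge and is triple-bonded to C7. C7 bears a benzene ring with a nitro group. In partner B, C5 bears the methylthio group and C4 is the terminal carbon with its hydrogen. Two bonds form, C7-C5 and N2-C4. The product `CSc1cn(C)nc1-c1ccc([N+](=O)[O-])cc1` carries a five-membered ring of two nitrogens and three carbons.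

The forecaster reasoned that the nitro group would drain density from the dipole and make C7 electrophilic. It reasoned that the methylthio group would push lone-pair density into the triple bond. That density should land mainly on C4 and leave C5 as the end that pairs with C7. The forecaster judged the two partners to be matched in an inverse electron-demand sense. The forecaster expected a barrier under that of an unactivated dipole-alkyne pairing because the match would lower the frontier gap and because the alkyne would pay a low distortion cost. C7-C5 was expected to be the shorter forming bond at the transition state, since it would join the most electrophilic carbon to the sulfur-polarized one, a reason that is probably mistaken, as donation from sulfur makes C4, not C5, the nucleophilic end of the alkyne. N2-C4 should be the longer one because the nitrogen terminus would be the less reactive end of the dipole and the terminal hydrogen would offer no stabilizing interaction. The forecaster reasoned that forming an aromatic ring from a high-energy dipole would make the step strongly exothermic. The forecaster concluded that the transition state would come early on the path with the forming bonds still long.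

The computed picture starts from the separate partners. Their frontier orbitals include the HOMO of partner B at -6.2 eV at B3LYP-D3(BJ)/def2-SVP and the LUMO of partner A at -2.7 eV at B3LYP-D3(BJ)/def2-SVP. The gap from the HOMO of partner A to the LUMO of partner B at B3LYP-D3(BJ)/def2-SVP, 5.9 eV, is larger than the gap from the HOMO of partner B to the LUMO of partner A at B3LYP-D3(BJ)/def2-SVP, 3.4 eV.

Now the height of the step. Unless something else is named, an energy here is an electronic energy at ωB97M-V/def2-TZVP on geometries from B3LYP-D3(BJ)/def2-SVP in the gas phase, and a barrier is counted from the complex of the two partners. The calculation gives a barrier of 11.4 kcal/mol in electronic energy above the complex of the two partners at ωB97M-V/def2-TZVP//B3LYP-D3(BJ)/def2-SVP in the gas phase. The blind forecast of 10.0 kcal/mol for the barrier in electronic energy above the complex of the two partners at ωB97M-V/def2-TZVP//B3LYP-D3(BJ)/def2-SVP in the gas phase lies 1.4 kcal/mol under the calculated value and counts as a hit. For the two ends of the path, the computed energies yield a reaction energy in electronic energy between the minima at the two ends of the path at ωB97M-V/def2-TZVP//B3LYP-D3(BJ)/def2-SVP in the gas phase that comes to -107.6 kcal/mol.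

The geometry of the transition state is the next question. The optimised structure has C7-C5 at 2.45 Å at the transition state. The forecast of 2.22 Å for C7-C5 is 0.23 Å shorter than the calculated value. The remaining forming bond appears as N2-C4 at 2.31 Å. The forecast of 2.50 Å for N2-C4 is 0.19 Å longer than the calculated value. The forecast that C7-C5 would be the shorter forming bond does not hold. The path closes with C7-C5 at 1.44 Å at the product end of the path and N2-C4 at 1.36 Å.

How far have the electrons moved, and how far have the bonds come? Charges are IAO charges and bond orders are Wiberg bond orders in the IAO basis, at B3LYP-D3(BJ)/def2-SVP. Between the partners, partner A has given up 0.08 e of charge at the transition state, and partner B has taken up 0.08 e of charge at the transition state. Atom by atom, the charges include -0.26 e on N2 at the reactant end of the path and -0.18 e on N2 at the transition state. The sulfur-bearing end of partner B has -0.21 e on C5 at the reactant end of the path and -0.24 e on C5 at the transition state. The bond order of C7-C5 at the transition state, 0.19, and that of N2-C4, 0.22, are about the same. The two triple bonds of the partners stand at a bond order of 2.06 for C7-N8 at the transition state and a bond order of 2.55 for C5-C4. C7-C5 stands at 15% of its change in bond order, and N2-C4 stands at 17% of its change in bond order. At the transition state, N2-C4 and C7-C5 are about equally far along. The structure carries a synchronicity of 0.93 at the transition state. Along the path the bonds change in one stage. On average the two forming bonds stand at 16% of their change in bond order at the transition state. The blind forecast that the transition state would be early holds: this is an early transition state.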